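`CC(=O)/[CH:7]=[CH:8]/[CH:3]=[CH2:9].FC[CH:6]=[O:1]`

Start with the ring of reacting atoms at the saddle point: C7, C8, C3, C9, O1 and C6, six atoms in all. Here is the reaction as drawn: `CC(=O)/[CH:7]=[CH:8]/[CH:3]=[CH2:9].FC[CH:6]=[O:1]>>CC(=O)[C@@H:7]1[CH:8]=[CH:3][CH2:9][O:1][C@@H:6]1CF`. What can you read off the structures? On the left, C7-C8 and C3-C9 are double bonds joined through C8-C3, and C6-O1 is a double bond in the second molecule. On the right, C7-C6 is a new bond and C9-O1 is a new bond, so two bonds form and a ring closes. C7-C8, C3-C9 and C6-O1 each drop to a single bond, and C8-C3 rises to a double bond. As drawn, from left to right, this step is a hetero-Diels-Alder reaction of a diene with a heterodienophile. The transition state in the calculation is endo, with the acetyl carbonyl group s-trans to the C7-C8 double bond.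

Where was that structure found? The saddle point and the minima on both sides were optimised at B3LYP-D3(BJ)/def2-SVP, and every other level you meet today is a single point on those geometries. So you have two questions to keep in mind. How high is the barrier at each level, and how far does the number differ from one level to another?

For all that comes, the level is B3LYP-D3(BJ)/def2-SVP in the gas phase, the energies are given in electronic energy and a barrier is counted from the separated molecules, unless something else is named. Which value do you begin with? The level of the optimisation yields a 16.1 kcal/mol barrier at B3LYP-D3(BJ)/def2-SVP in the gas phase, in electronic energy, above the separated molecules. Another basis set comes in with a 16.0 kcal/mol barrier at B3LYP-D3(BJ)/6-31G(d)//B3LYP-D3(BJ)/def2-SVP in the gas phase, in electronic energy, above the separated molecules. Turn to a second functional and you find a 14.1 kcal/mol barrier at PBE0-D3(BJ)/def2-SVP//B3LYP-D3(BJ)/def2-SVP in the gas phase, in electronic energy, above the separated molecules. A third functional gives a 20.0 kcal/mol barrier at M06-2X/6-311+G(d,p)//B3LYP-D3(BJ)/def2-SVP in the gas phase, in electronic energy, above the separated molecules. Its other basis set returns a 21.3 kcal/mol barrier at M06-2X/def2-TZVP//B3LYP-D3(BJ)/def2-SVP in the gas phase, in electronic energy, above the separated molecules.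

Now the reaction energies, in the same sequence. You begin with a reaction energy of -25.4 kcal/mol at B3LYP-D3(BJ)/def2-SVP in the gas phase, in electronic energy, between the separate, relaxed molecules of the two sides. Next stands a reaction energy of -24.5 kcal/mol at B3LYP-D3(BJ)/6-31G(d)//B3LYP-D3(BJ)/def2-SVP in the gas phase, in electronic energy, between the separate, relaxed molecules of the two sides. The second functional gives a reaction energy of -34.0 kcal/mol at PBE0-D3(BJ)/def2-SVP//B3LYP-D3(BJ)/def2-SVP in the gas phase, in electronic energy, between the separate, relaxed molecules of the two sides. The third comes with a reaction energy of -28.3 kcal/mol at M06-2X/6-311+G(d,p)//B3LYP-D3(BJ)/def2-SVP in the gas phase, in electronic energy, between the separate, relaxed molecules of the two sides. Its other basis set returns a reaction energy of -27.1 kcal/mol at M06-2X/def2-TZVP//B3LYP-D3(BJ)/def2-SVP in the gas phase, in electronic energy, between the separate, relaxed molecules of the two sides.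

What happens when you set each barrier against the level of the optimisation? Take the change of basis set: going from B3LYP-D3(BJ)/def2-SVP to B3LYP-D3(BJ)/6-31G(d)//B3LYP-D3(BJ)/def2-SVP, in electronic energy in the gas phase, moves the barrier, counted from the separated molecules, by 0.1 kcal/mol: the two values count as about the same. Then the second functional: going from B3LYP-D3(BJ)/def2-SVP to PBE0-D3(BJ)/def2-SVP//B3LYP-D3(BJ)/def2-SVP, in electronic energy in the gas phase, lowers the barrier, counted from the separated molecules, by 2.0 kcal/mol. For the third functional, going from B3LYP-D3(BJ)/def2-SVP to M06-2X/6-311+G(d,p)//B3LYP-D3(BJ)/def2-SVP, in electronic energy in the gas phase, raises the barrier, counted from the separated molecules, by 3.9 kcal/mol. With its other basis set, going from B3LYP-D3(BJ)/def2-SVP to M06-2X/def2-TZVP//B3LYP-D3(BJ)/def2-SVP, in electronic energy in the gas phase, raises the barrier, counted from the separated molecules, by 5.2 kcal/mol.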